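Start with what you can read off the drawings. Take `C/[N+:5]([CH2-:7])=[CH:9]\[C:6](C)=O` and `C=C/[CH:9]=[N+:5](\C)[CH2-:7]`. Each is an azomethine ylide built on N5, which carries a methyl group and has two carbon ends, the methylene end C7 and the substituted end C9. What sits on C9? In the first it is an acetyl group, joined through C6, and in the second a vinyl group. The partner is the same in both, `[CH:3]#[C:8]C(C)C`, with an isopropyl group on C8 and a hydrogen on C3. Drawn in full, the acetyl member runs `C/[N+:5]([CH2-:7])=[CH:9]\[C:6](C)=O.CC(C)[C:8]#[CH:3]>>CC(C)[C:8]1=[CH:3][C@@H:9]([C:6](C)=O)[N:5](C)[CH2:7]1` and the vinyl member runs `C=C/[CH:9]=[N+:5](\C)[CH2-:7].CC(C)[C:8]#[CH:3]>>C=C[C@@H:9]1[N:5](C)[CH2:7][C:8](C(C)C)=[CH:3]1`. Two bonds form, C9-C3 and C7-C8, and a ring of five atoms closes. The group that varies therefore stands directly on an atom that gains a bond.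

What would you expect from the structures alone? The forecaster reasoned that the filled orbital of the ylide meeting the empty orbital of the alkyne should control the step. The forecaster expected the acetyl group to pull charge from C9 and lower that filled orbital. It reasoned that the acetyl group would stabilise the ylide by conjugation, and that this stabilisation would be lost on the way to the transition state. The forecaster thought the vinyl group would raise the filled orbital and would stabilise the ylide less. The forecaster concluded that the vinyl member would have the lower barrier and that the gap would be moderate.

What follows is electronic energy at ωB97M-V/def2-TZVP on geometries from B3LYP-D3(BJ)/def2-SVP in the gas phase, with each barrier counted from the separated molecules, wherever nothing else is named. On the order of the two members: the blind forecast that the vinyl member would have the lower barrier holds: the barrier in electronic energy above the separated molecules at ωB97M-V/def2-TZVP//B3LYP-D3(BJ)/def2-SVP in the gas phase for the vinyl member, 1.0 kcal/mol, is lower than that for the acetyl member, 5.7 kcal/mol. The blind forecast of 2.0 kcal/mol for the gap by which the vinyl member would lie below the other, both barriers taken in electronic energy above the separated molecules at ωB97M-V/def2-TZVP//B3LYP-D3(BJ)/def2-SVP in the gas phase, came out 2.7 kcal/mol too small. Going from one group to the other, the barrier in electronic energy above the separated molecules at ωB97M-V/def2-TZVP//B3LYP-D3(BJ)/def2-SVP in the gas phase of the vinyl member lies 4.7 kcal/mol below that of the acetyl member. Beside that stands a second pair of barriers: the barrier in electronic energy above the separated molecules at B3LYP-D3(BJ)/def2-SVP in the gas phase for the vinyl member, -0.8 kcal/mol, is lower than that for the acetyl member, 2.9 kcal/mol.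

Now look at each transition state for yourself. Charges are IAO charges and bond orders are Wiberg bond orders in the IAO basis, at B3LYP-D3(BJ)/def2-SVP. The change sits on C9. The bond to ask about is C9-C3, and with it C7-C8. How far has each come? At the transition state of the vinyl member, C7-C8 and C9-C3 are about equally far along. Across the pair, the transition state is early in both members. Set the two side by side, and the two members are about the same in the mean share of their change in bond order that the two forming bonds have made, the charge on C3, the charge on C8 and the synchronicity, all at the transition state.

Where does the step end? The reaction energy in electronic energy between the separate, relaxed molecules of the two sides at ωB97M-V/def2-TZVP//B3LYP-D3(BJ)/def2-SVP in the gas phase for the acetyl member, -74.7 kcal/mol, is higher than that for the vinyl member, -82.5 kcal/mol.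

Now you can turn to the ends of the ylide. On the carbon that carries the change, C9, the charge on C9 at the transition state of the acetyl member, -0.18 e, is more negative than that at the transition state of the vinyl member, -0.11 e. The forecaster's expectation that the acetyl group would pull charge from C9 is not borne out by these charges. At the methylene end, C7, the charge on C7 at the transition state of the acetyl member, -0.22 e, is more positive than that at the transition state of the vinyl member, -0.28 e.

Does the charge on C7 at the transition state go along with the barrier here?

In this pair the lower barrier in electronic energy above the separated molecules at ωB97M-V/def2-TZVP//B3LYP-D3(BJ)/def2-SVP in the gas phase goes with the more negative charge on C7 at the transition state.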